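`CO[C:4]1=[C:3](C)[C@H:10]2[C:9](=O)[O:5][C@@H:1]1[CH:6]=[C:11]2C(F)(F)F`

One group separates the two structures: C11 carries a trifluoromethyl group in `CO[C:4]1=[C:3](C)[C@H:10]2[C:9](=O)[O:5][C@@H:1]1[CH:6]=[C:11]2C(F)(F)F` and a methoxy group in `CO[C:11]1=[CH:6][C@@H:1]2[O:5][C:9](=O)[C@H:10]1[C:3](C)=[C:4]2OC`. The rest is shared, down to the methoxy group on C4, the methyl group on C3 and the bridge that runs from C10 through C9 and O5 to C1. The reaction of the trifluoromethyl member is drawn as `CO[C:4]1=[C:3](C)[C@H:10]2[C:9](=O)[O:5][C@@H:1]1[CH:6]=[C:11]2C(F)(F)F>>O=[C:9]=[O:5].CO[c:4]1[cH:1][cH:6][c:11](C(F)(F)F)[cH:10][c:3]1C`, and the methoxy member carries the same atom labels. Two bonds break, C10-C9 and C1-O5, the bridge leaves as carbon dioxide, and a benzene ring remains. No drawn bond to C11 forms or breaks. The group sits next to a reacting atom: C11 is bonded to C10, one end of C10-C9, and to C6, whose neighbour C1 is one end of C1-O5.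

How high is the barrier with each group on C11? Does the change reach the neighbouring C10-C9, or C1-O5 beyond C6? And where does each member end?

Unless something else is named, an energy here is an electronic energy at ωB97M-V/def2-TZVP on geometries from B3LYP-D3(BJ)/def2-SVP in the gas phase, and a barrier is counted from the reactant at its lowest located minimum. In the calculation, going from the trifluoromethyl member to the methoxy member lowers the barrier in electronic energy above the reactant at its lowest located minimum at ωB97M-V/def2-TZVP//B3LYP-D3(BJ)/def2-SVP in the gas phase by 2.5 kcal/mol, from 20.9 kcal/mol to 18.4 kcal/mol.

That figure belongs to the whole molecule, and each transition state can now be taken apart bond by bond. The charges are IAO charges and the bond orders are of Wiberg's kind, in the IAO basis, at B3LYP-D3(BJ)/def2-SVP. The bond to ask about next is C10-C9, on the atom beside the varied group, and then C1-O5. What are their lengths in the two members, and what charges sit on C10, C1 and C9? The two members are about the same in the C10-C9 distance, the C1-O5 distance, the charge on C10, the charge on C1 and the charge on C9, all at the transition state.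

Within one member, which of the two breaking bonds has come further? At the transition state of the trifluoromethyl member, C1-O5 is further along than C10-C9, and C1-O5 is further along than C10-C9 at the transition state of the methoxy member. Where on the path do the two saddle points stand? The transition state is early in both members.

One charge stands outside that comparison, the one on O5, the atom that parts from C1 and stays with C9: the calculation has -0.40 e on O5 at the transition state of the trifluoromethyl member and -0.42 e on O5 at the transition state of the methoxy member.

The step ends with carbon dioxide set free and the substituted benzene ring formed, and there the reaction energy in electronic energy between the separate, relaxed molecules of the two sides at ωB97M-V/def2-TZVP//B3LYP-D3(BJ)/def2-SVP in the gas phase for the trifluoromethyl member, -47.4 kcal/mol, is lower than that for the methoxy member, -41.7 kcal/mol. Back at the barriers, the barrier in electronic energy above the reactant at its lowest located minimum at B3LYP-D3(BJ)/def2-SVP in the gas phase for the trifluoromethyl member, 15.7 kcal/mol, is higher than that for the methoxy member, 13.5 kcal/mol.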